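Start with the two partners as drawn. In `C[N-:4][N+:6]#[C:8]C(F)(F)F` a methyl group is on the terminal nitrogen N4, a trifluoromethyl group is on the carbon C8, and N6 stands between them, formally positive, with N4 formally negative. In `CC(C)OC[C:3]#[CH:5]` the triple bond joins C5, which bears a hydrogen, to C3, which bears a methylene group carrying an isopropyl ether oxygen.

Which end of the chain meets which end of the alkyne? Two pairings exist, and each closes a five-membered ring. In `C[N-:4][N+:6]#[C:8]C(F)(F)F.CC(C)OC[C:3]#[CH:5]>>CC(C)OC[c:3]1[n:4](C)[n:6][c:8](C(F)(F)F)[cH:5]1`, the substituted carbon at nitrogen path, C8-C5 and N4-C3 form. In `C[N-:4][N+:6]#[C:8]C(F)(F)F.CC(C)OC[C:3]#[CH:5]>>CC(C)OC[c:3]1[c:8](C(F)(F)F)[n:6][n:4](C)[cH:5]1`, the substituted carbon at carbon path, C8-C3 and N4-C5 form. The two products, `CC(C)OCc1cc(C(F)(F)F)nn1C` and `CC(C)OCc1cn(C)nc1C(F)(F)F`, carry the same groups on the ring, in different places.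

Which pairing should have the lower barrier? The forecaster reasoned that the trifluoromethyl group would drain electron density from C8, and that this would make C8 the electrophilic end. It reasoned that C8 would seek the alkyne carbon with the larger share of the occupied pi orbital, and that this carbon would be the terminal C5. The forecaster argued that the other pairing would bring the ether-bearing C3 up to C8 and its trifluoromethyl group, and that the methyl group on N4 would stand less in the way of C3. The forecaster expected that the substituted carbon at nitrogen path would have the lower barrier, and that the two effects would reinforce each other in the gap.

Unless something else is named, an energy here is an electronic energy at ωB97M-V/def2-TZVP on geometries from B3LYP-D3(BJ)/def2-SVP in the gas phase and a barrier is counted from the separated molecules. The blind forecast that the substituted carbon at nitrogen path would have the lower barrier holds: the barrier in electronic energy above the separated molecules at ωB97M-V/def2-TZVP//B3LYP-D3(BJ)/def2-SVP in the gas phase on the substituted carbon at nitrogen path, 5.4 kcal/mol, is lower than that on the substituted carbon at carbon path, 7.1 kcal/mol. Concerning the size of the gap, the blind forecast of 2.5 kcal/mol for the gap by which the substituted carbon at nitrogen path would lie below the other, both barriers taken in electronic energy above the separated molecules at ωB97M-V/def2-TZVP//B3LYP-D3(BJ)/def2-SVP in the gas phase, came out 0.8 kcal/mol too large, which counts as a hit.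

Next come the transition states. The bond orders are of Wiberg's kind, in the IAO basis, at B3LYP-D3(BJ)/def2-SVP. On each path the reacting atoms form a ring of five atoms at the transition state.

Take C8-C5 and N4-C3 of the substituted carbon at nitrogen path: C8-C5 stands at 17% of its change in bond order at the transition state of the substituted carbon at nitrogen path, and N4-C3 stands at 12% of its change in bond order.

On the substituted carbon at carbon path the bonds to watch are C8-C3 and N4-C5. C8-C3 stands at 16% of its change in bond order at the transition state of the substituted carbon at carbon path, and N4-C5 stands at 14% of its change in bond order. At the transition state of the substituted carbon at carbon path, C8-C3 and N4-C5 are about equally far along.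

Now the two paths meet in one verdict. The substituted carbon at nitrogen path is favoured over the substituted carbon at carbon path, of the paths computed, and the barrier in electronic energy above the separated molecules at ωB97M-V/def2-TZVP//B3LYP-D3(BJ)/def2-SVP in the gas phase of the substituted carbon at nitrogen path lies 1.7 kcal/mol below that of the substituted carbon at carbon path.

What sets the two transition states apart? Set side by side, the mean share of their change in bond order that the two forming bonds have made at the transition state of the substituted carbon at carbon path, 15%, and that at the transition state of the substituted carbon at nitrogen path, 14%, are about the same. The transition state is early in both paths.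

Does the balance between the two new bonds differ? The synchronicity at the transition state of the substituted carbon at carbon path, 0.95, is larger than that at the transition state of the substituted carbon at nitrogen path, 0.82.

What of the products? The reaction energy in electronic energy between the separate, relaxed molecules of the two sides at ωB97M-V/def2-TZVP//B3LYP-D3(BJ)/def2-SVP in the gas phase on the substituted carbon at nitrogen path, -121.2 kcal/mol, is lower than that on the substituted carbon at carbon path, -119.2 kcal/mol.

For comparison, the barrier in electronic energy above the separated molecules at B3LYP-D3(BJ)/def2-SVP in the gas phase on the substituted carbon at nitrogen path, -0.2 kcal/mol, is lower than that on the substituted carbon at carbon path, 2.4 kcal/mol.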